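`C[C:1]1=[CH:7][CH2:4][S:3](=O)(=O)[CH2:6][CH:5]=[C:9]1c1ccco1`

Sulfur S3 carries two oxo groups and is bonded to two methylene carbons, C4 and C6, in a seven-membered ring. C4 is attached to C7 and C6 to C5. Each of these two carbons carries one hydrogen and starts a ring double bond, C7 to C1 on one side and C5 to C9 on the other. C1 bears a methyl group, C9 bears a furan ring through the furan carbon next to its oxygen, and a single bond joins C1 to C9. The reaction as drawn runs `C[C:1]1=[CH:7][CH2:4][S:3](=O)(=O)[CH2:6][CH:5]=[C:9]1c1ccco1>>C/[C:1]([CH:7]=[CH2:4])=[C:9](\c1ccco1)[CH:5]=[CH2:6].O=[S:3]=O`. Two bonds break, C4-S3 and C6-S3, and S3 leaves with its two oxygens. C4-C7, C5-C6 and C1-C9 each rise to a double bond, and C7-C1 and C9-C5 each drop to a single bond. As drawn, from left to right, this step is a cheletropic loss of sulfur dioxide from a 2,7-dihydrothiepine 1,1-dioxide to a hexa-1,3,5-triene whose middle double bond is cis along the chain. In the triene that forms, the chain runs cis through the middle double bond, so the two other groups on that bond, one of them a methyl group, stand cis to each other; whether the bond is labelled E or Z depends only on the priority ranks of its groups.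

The saddle point of this step and the minima on both sides were optimised at B3LYP-D3(BJ)/def2-SVP in the gas phase. The two other levels, M06-2X/6-31G(d) and ωB97M-V/def2-TZVP, are single points on those structures. How high is the barrier at each level? What reaction energy does each level give? How far apart do the levels stand for this one saddle point? What follows is electronic energy at B3LYP-D3(BJ)/def2-SVP in the gas phase wherever nothing else is named, with each barrier counted from the reactant at its lowest located minimum. The step as computed has a barrier in electronic energy above the reactant at its lowest located minimum at B3LYP-D3(BJ)/def2-SVP in the gas phase that comes to 21.7 kcal/mol. The first single point gives a barrier in electronic energy above the reactant at its lowest located minimum at M06-2X/6-31G(d)//B3LYP-D3(BJ)/def2-SVP in the gas phase that comes to 33.9 kcal/mol. The second single point yields a barrier in electronic energy above the reactant at its lowest located minimum at ωB97M-V/def2-TZVP//B3LYP-D3(BJ)/def2-SVP in the gas phase that comes to 39.5 kcal/mol.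

Now the reaction energies, taken in the same order of levels. For the step as drawn, the calculation gives a 17.9 kcal/mol reaction energy in electronic energy between the separate, relaxed molecules of the two sides at B3LYP-D3(BJ)/def2-SVP in the gas phase. The first single point comes to a 24.8 kcal/mol reaction energy in electronic energy between the separate, relaxed molecules of the two sides at M06-2X/6-31G(d)//B3LYP-D3(BJ)/def2-SVP in the gas phase. The second single point comes to a 25.7 kcal/mol reaction energy in electronic energy between the separate, relaxed molecules of the two sides at ωB97M-V/def2-TZVP//B3LYP-D3(BJ)/def2-SVP in the gas phase.

What separates each barrier from the one at the level of the geometry? Set against B3LYP-D3(BJ)/def2-SVP, M06-2X/6-31G(d)//B3LYP-D3(BJ)/def2-SVP raises the barrier, counted from the reactant at its lowest located minimum, by 12.2 kcal/mol, both in electronic energy in the gas phase. Next, set against B3LYP-D3(BJ)/def2-SVP, ωB97M-V/def2-TZVP//B3LYP-D3(BJ)/def2-SVP raises the barrier, counted from the reactant at its lowest located minimum, by 17.8 kcal/mol, both in electronic energy in the gas phase.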